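In `[CH:1]#[N+:2][NH-:3].C[C@H](C(F)(F)F)[CH:9]=[O:8]>>C[C@H](C(F)(F)F)[C@@H:9]1[NH:3][N:2]=[CH:1][O:8]1`, hydrogen alone sits on the terminal atoms C1 and N3 of the three-atom chain, while the carbonyl carbon C9 carries one hydrogen and, next to it, a carbon bearing a methyl group, a trifluoromethyl group and a hydrogen. The step drawn here, read from left to right, is a 1,3-dipolar cycloaddition of a nitrile imine to a carbonyl group. In `[CH:1]#[N+:2][NH-:3]`, C1 is joined to N2 by a triple bond and N3 is joined to N2 by a single bond; N2 carries a formal positive charge and N3 a formal negative charge. The partner `C[C@@H]([CH:9]=[O:8])C(F)(F)F` is an aldehyde, with O8 doubly bonded to C9. The carbon beside C9 is a stereocentre, drawn with a defined configuration, and it stays outside the set of reacting atoms. Two bonds form between the molecules: C1-O8 joins the terminal carbon of the chain to the carbonyl oxygen, and N3-C9 joins the terminal nitrogen to the carbonyl carbon. In the same step, C1-N2 drops to a double bond and O8-C9 drops to a single bond. The product `C[C@@H]([C@@H:9]1[NH:3][N:2]=[CH:1][O:8]1)C(F)(F)F` holds a new ring of five atoms, made up of C9, N3, N2, C1 and O8, and it is drawn with formal charges on none of them. In this ring C1 bears its hydrogen and O8, N3 bears its hydrogen, and C9 is a new stereocentre bearing O8, N3, a hydrogen and the side chain with the trifluoromethyl group. Barriers from the separated molecules, in electronic energy, in the gas phase, on geometries optimised at B3LYP-D3(BJ)/def2-SVP. This step's barrier is 3.4 kcal/mol at B3LYP-D3(BJ)/def2-SVP and 6.2 kcal/mol at B3LYP-D3(BJ)/def2-TZVP: it moves by +2.8 kcal/mol. Eight of ten of the 35 steps of its class computed alike show a move between +2.4 kcal/mol and +4.7 kcal/mol, with a median of +2.9 kcal/mol: this step lies inside that span. The barrier at B3LYP-D3(BJ)/def2-SVP with the class's median added came within 1.8 kcal/mol of the barrier at B3LYP-D3(BJ)/def2-TZVP in eight of ten or more of these steps: allow for as much on a next step of the class. For this step too the sum came within the allowance: 6.3 kcal/mol, 0.1 kcal/mol from its barrier at B3LYP-D3(BJ)/def2-TZVP; without the median added the miss is 2.8 kcal/mol; this step is itself among the 35 steps counted.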